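`[BH3-:6][NH3+:4].C/[N:7]=[CH:3]/C1OCCO1>>[BH2:6][NH2:4].C[NH:7][CH2:3]C1OCCO1`

`[BH3-:6][NH3+:4].C/[CH:3]=[N:7]/C>>[BH2:6][NH2:4].C[CH2:3][NH:7]C`

The two reactions shown share their class: either one, taken from left to right as drawn, is a transfer of two hydrogens from an amine borane to an imine.

The single change between the two structures is the group on C3: the 1,3-dioxolan-2-yl member carries there a five-membered ring with two oxygen atoms, joined through the ring carbon that lies between those oxygens, and the methyl member carries a methyl group. On the left-hand side of each reaction stand two molecules: the amine borane, in which B6 and N4 are bonded and bear formal charges, and the imine, with a double bond between C3 and N7. On the right-hand side stand two other molecules: the neutral product of B6 and N4, which has lost H4 and H6, and an amine. The right-hand side has two bonds that the left-hand side lacks: H4-N7 and H6-C3 form. Two bonds are gone: H4-N4 and B6-H6 break. C3-N7 drops to a single bond, and the formal charges on B6 and N4 are gone. In both members the changed group sits directly on C3, one of the atoms whose bonds change, on the left-hand side as a substituent of the imine carbon and on the right-hand side as a substituent of the carbon that now carries H6.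

Both reaction energies are defined alike: the difference between the separate, relaxed molecules of the two sides, with the left-hand side subtracted; neither the level nor the medium changes: each number is a reaction energy at B3LYP-D3(BJ)/def2-SVP in the gas phase; neither kind of energy has structures of its own: structures and harmonic frequencies are those of B3LYP-D3(BJ)/def2-SVP; which member has the lower, that is the more negative, reaction energy is said only for differences above 1.0 kcal/mol; each free energy is that of ideal gases at 1 atm and 298.15 K. The 1,3-dioxolan-2-yl member's reaction energy in electronic energy amounts to -31.5 kcal/mol, the methyl member's to -26.5 kcal/mol, so that the 1,3-dioxolan-2-yl member lies 5.0 kcal/mol lower. The reaction energies in free energy are -28.4 kcal/mol (the 1,3-dioxolan-2-yl member) and -24.5 kcal/mol (the methyl member), so that the 1,3-dioxolan-2-yl member lies 3.9 kcal/mol lower. The difference, the methyl member's reaction energy less the 1,3-dioxolan-2-yl member's, is itself a reaction energy: that of a formal exchange, the methyl member's reaction run forwards and the 1,3-dioxolan-2-yl member's run backwards. The 1,3-dioxolan-2-yl member's reaction energy shifts by +3.1 kcal/mol between electronic energy and free energy; the methyl member's shifts by +2.0 kcal/mol; that takes the difference from +5.0 kcal/mol to +3.9 kcal/mol: a change of 1.1 kcal/mol. The count for this class covers 151 pairs built from 125 reactions: 0.4 kcal/mol is the median size of a difference's change, 2.0 kcal/mol that of a reaction energy's shift; in eight pairs out of ten the change is 0.8 kcal/mol or less; of 95 pairs with a lower member in electronic energy, that member is still the lower in free energy in 83, the other one in none, and the call is too close in 12; that count includes this pair. For a pair of the class that was not counted, carry the difference in electronic energy over unchanged; eight times out of ten the difference in free energy lies within 0.8 kcal/mol of that; of the 95 ranked pairs the ranking survives in 83; single reaction energies are shifted at least twice as much, 2.0 kcal/mol against 0.4 kcal/mol in the median; the 0.8 kcal/mol reflects how the differences scatter, not how accurate the harmonic treatment is. Carried over unchanged, this pair's difference would be off by 1.1 kcal/mol, outside the 0.8 kcal/mol allowed; and the 1,3-dioxolan-2-yl member keeps the lower reaction energy from electronic energy to free energy.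

How often such an estimate holds was counted on some computed cases of the class; for further cases it may hold less often.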